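Student: How high is the barrier for opening this four-membered ring, and how stretched is the breaking bond at the saddle point?

Let us begin with what the forecaster could see, and what not. It had the drawn structures, the changing bonds, the method and the medium; it had no number from the calculation. The reactant is `C[C@H:7]1[C@@:6](N)(O)[C:1](N)=[C:2]1C` and the product is `C/[CH:7]=[C:2](C)\[C:1](N)=[C:6](/N)O`. In the reactant the ring is made of C1, C2, C7 and C6. C6 bears an amino group and a hydroxyl group, C1 bears an amino group, and C2 and C7 each bear a methyl group. Between the two drawings C6-C7 breaks. C6-C1 rises to a double bond, C1-C2 drops to a single bond, and C2-C7 rises to a double bond. The product is one open-chain molecule, and the reacting atoms form a ring of four atoms at the transition state.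

Now the forecast. The forecaster reasoned that the four electrons of the ring would reorganise in a single event. It reasoned that the nitrogen and oxygen lone pairs on C6 should stabilise the orbital that develops on C6 when the bond to C7 stretches. The forecaster thought that the amino group on C1 and the two methyl groups would add some further donation. The forecaster concluded that the barrier should be lower than that of an unsubstituted ring of this kind. For the breaking bond the forecaster expected a clear stretch, with the ring partly twisted. The forecaster judged that the transition state would be central.

Next, what the calculation gives, beginning with the geometry. The saddle point shows C6-C7 at 2.29 Å at the transition state. A word on definitions before we look at the bonding: bond orders are Wiberg bond orders in the IAO basis and charges are IAO charges, at B3LYP-D3(BJ)/def2-SVP on the data set's geometries. The calculation gives a bond order of 0.42 for C6-C7 at the transition state, and on how far this bond has changed: C6-C7 stands at 58% of its change in bond order. The other three ring bonds come out with a bond order of 1.17 for C6-C1, a bond order of 1.47 for C1-C2 and a bond order of 1.32 for C2-C7. On the two carbons of the breaking bond the calculation finds a charge of 0.28 e on C6 and a charge of -0.21 e on C7.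

That brings us to your question about the height, and a convention is needed here: unless something else is named, an energy here is an electronic energy at B3LYP-D3/TZVP in the gas phase, and a barrier is counted from the reactant as the data set optimised it on its own. The saddle point and the energies, at B3LYP-D3/TZVP, come from the RGD1 data set, which assigned the saddle point to this reaction with a trained classifier and reports no path followed from it at a DFT level; ours, on the data set's geometries, are the bond orders and charges, at B3LYP-D3(BJ)/def2-SVP. The data set lists this step in the opposite direction: the side told here as the reactant is the one that it lists as the product, and the barrier told here is counted from the data set's own energies of the saddle point and of that side. For the ring opening the calculation gives a barrier of 33.0 kcal/mol in electronic energy at B3LYP-D3/TZVP in the gas phase (above the reactant as the data set optimised it on its own). Between the two sides it gives a -8.7 kcal/mol reaction energy in electronic energy at B3LYP-D3/TZVP in the gas phase (between the molecules of the two sides, each as the data set optimised it on its own). For the way back, the closing of the ring, the calculation gives a reverse barrier in electronic energy at B3LYP-D3/TZVP in the gas phase (above the product as the data set optimised it on its own) that comes to 41.7 kcal/mol.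

Now we can go through the forecast item by item. On the barrier: the blind forecast of 22.0 kcal/mol for the barrier in electronic energy at B3LYP-D3/TZVP in the gas phase (above the reactant as the data set optimised it on its own) lies 11.0 kcal/mol under the calculated value. On the position of the saddle point: the blind forecast that the transition state would be central holds: the saddle point is central. On the length of the breaking bond: the blind forecast of 2.10 Å for C6-C7 at the transition state is 0.19 Å shorter than the calculated value.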